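I start with the drawing: `C[CH:1]=O.N=[C:6]=[NH:5]>>[H]/N=[CH:6]/[NH:5][C:1](C)=O`. C1 carries a methyl group, a doubly bonded oxygen and H1. C6 stands between two nitrogens, double to each, and N5 is one of them, with its own hydrogen. On the right, C6 holds the former H1 and N5 has joined C1. The methyl group and the oxygen stay on C1. The other nitrogen keeps its hydrogen and its double bond to C6. So C6-H1 and N5-C1 are the new bonds, C1-H1 breaks, and N5-C6 drops to a single bond. I commit to that reading. At the saddle point the reacting atoms form a ring of four atoms: C1, H1, C6 and N5.

The geometry is found at B3LYP-D3(BJ)/def2-SVP: the saddle point and the minima on both sides are optimised there. Every other level is a single point on those structures. How high is this saddle point? And what does each other level give for it? Barriers are counted from the separated molecules; unless something else is named they are given in electronic energy, in the gas phase, at B3LYP-D3(BJ)/def2-SVP. The climb to this saddle point comes to a 44.8 kcal/mol barrier in electronic energy above the separated molecules at B3LYP-D3(BJ)/def2-SVP in the gas phase. I write that down as my reference.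

What does the dispersion term contribute here? At B3LYP-D3(BJ)/def2-SVP, in electronic energy, the D3(BJ) dispersion term lowers the barrier, counted from the separated molecules, by 3.7 kcal/mol. Strip that term and the same saddle point comes out with a 48.4 kcal/mol barrier in electronic energy above the separated molecules at B3LYP/def2-SVP//B3LYP-D3(BJ)/def2-SVP in the gas phase.

Two levels are left. What does the next single point give? The same saddle point now stands at a 53.2 kcal/mol barrier in electronic energy above the separated molecules at M06-2X/def2-TZVP//B3LYP-D3(BJ)/def2-SVP in the gas phase. How far is that from my reference? Set against B3LYP-D3(BJ)/def2-SVP, M06-2X/def2-TZVP//B3LYP-D3(BJ)/def2-SVP raises the barrier, counted from the separated molecules, by 8.4 kcal/mol, both in electronic energy in the gas phase. Now the last single point, on the same structures. Here the saddle point stands at a 52.6 kcal/mol barrier in electronic energy above the separated molecules at ωB97M-V/def2-TZVP//B3LYP-D3(BJ)/def2-SVP in the gas phase. I set this one against my reference too. Set against B3LYP-D3(BJ)/def2-SVP, ωB97M-V/def2-TZVP//B3LYP-D3(BJ)/def2-SVP raises the barrier, counted from the separated molecules, by 7.8 kcal/mol, both in electronic energy in the gas phase.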